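In `[H]/N=C\[C:4]1([NH:5]N)[NH:1][CH:9]1N>>[H]/N=C\[C:4](=[N:1]\[H])[CH:9](N)[NH:5]N`, C9-N5 is the bond to be made, and C9-N1 and N5-C4 are the bonds to be broken. Sorted by what happens to the bonds, this step stands with steps that start from one molecule, from a public data set, recomputed at one level, in which likewise a carbon-nitrogen bond forms, two carbon-nitrogen bonds break and a carbon-nitrogen single bond becomes a double bond. The sorting looks at the changing bonds and at which of them share an atom, at nothing beyond in the molecule; the members hold up to 10 non-hydrogen atoms.

What is the reactant? It is an aziridine, a three-membered ring of C4, N1 and C9. N1 bears one hydrogen. C9 bears one hydrogen and an amino group. C4 bears two groups outside the ring: an iminomethyl group and a hydrazino group, attached through N5. N5 itself bears one hydrogen and the terminal nitrogen of that group.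

Which changes do these bonds make between the labelled atoms? C9-N5 forms and N5-C4 breaks: the hydrazino group is attached to C4 on the left of the arrow and to C9 on the right. C9-N1 breaks, and the three-membered ring is lost. C4-N1 rises to a double bond.

What do the reacting atoms form at the saddle point? There C4, N1, C9 and N5 form a ring of four atoms.

What is new in the product? It is an open chain with two imine groups on neighbouring carbons, one of them new at C4 and N1. C9 now bears the amino group, the hydrazino group and one hydrogen.

One level throughout, B3LYP-D3(BJ)/def2-SVP, geometries and harmonic frequencies included; 298.15 K, an ideal gas at 1 atm; in this class one molecule passes through the saddle point; each barrier is taken from the minimum at the reactant end of the path. To reach a free energy of activation the electronic barrier is corrected for zero-point energy, for thermal enthalpy and, through minus the temperature times its change, for entropy. For this step the calculation gives 48.3 kcal/mol in electronic energy and 44.9 kcal/mol in free energy: its correction is -3.4 kcal/mol. Taken alone the entropy term amounts to -0.5 kcal/mol; with one molecule, translation is kept and rotation nearly so, and what changes is vibration.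

Counted over 156 of the class's steps, the correction has a median of -1.9 kcal/mol; the middle four fifths reach from -3.6 kcal/mol to -0.6 kcal/mol; the step told here lies inside that range. To estimate a further step of this class, take 1.9 kcal/mol off its electronic barrier and expect to be within 1.7 kcal/mol, as for at least four in five counted steps. Tried on this step: 48.3 kcal/mol with 1.9 kcal/mol taken off comes to 46.4 kcal/mol; the calculation gives 44.9 kcal/mol: 1.5 kcal/mol off, inside the margin.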